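`C[Si](C)(C)[C:2]1=[CH:5][S:7][C:9](C)(C)[CH:1]=[CH:3]1`

Start with what sits on the ring. C9, the saturated ring carbon bonded to S7, carries two methyl groups. A trimethylsilyl group sits on C2, and C2 is joined to C5, the ring carbon on the other side of sulfur. C1 and C3 are plain ring CH carbons between C9 and C2. The reaction as drawn is `C[Si](C)(C)[C:2]1=[CH:5][S:7][C:9](C)(C)[CH:1]=[CH:3]1>>C[Si](C)(C)/[C:2](=[CH:3]/[CH:1]=[C:9](C)C)[CH:5]=[S:7]`.

As drawn, from left to right, this step is a six-electron ring opening of a 2H-thiopyran, in which the bond from sulfur to the saturated ring carbon breaks, to an open-chain thiocarbonyl compound with a cis middle double bond.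

In the drawing S7-C9 breaks, while S7-C5, C9-C1 and C3-C2 each rise to a double bond. C1-C3 and C2-C5 each drop to a single bond.

From the structures alone, the methyl groups on C9 should matter for the height of the climb. The forecaster judged S7-C9 to be the weakest bond in the ring. It reasoned that the two methyl groups would stabilize partial positive character at C9 and so lower the barrier. For the energy of the whole step, the forecaster argued that the open chain would trade a strong carbon-sulfur single bond for a weak carbon-sulfur double bond. It expected the weak thiocarbonyl to be the main cost and the step to be clearly uphill. The trimethylsilyl group should give mild help, and the forecaster judged it not decisive.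

How high is the climb? Unless the sentence names something else, read every energy as electronic energy at ωB97M-V/def2-TZVP on geometries from B3LYP-D3(BJ)/def2-SVP in the gas phase and every barrier as measured from the reactant at its lowest located minimum. The calculation gives a barrier of 32.9 kcal/mol at ωB97M-V/def2-TZVP//B3LYP-D3(BJ)/def2-SVP in the gas phase, in electronic energy, above the reactant at its lowest located minimum. On the height of the saddle point, the blind forecast of 28.0 kcal/mol for the barrier in electronic energy above the reactant at its lowest located minimum at ωB97M-V/def2-TZVP//B3LYP-D3(BJ)/def2-SVP in the gas phase came out 4.9 kcal/mol too low.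

That figure is the bare starting point for a chemist who wants to plan around it. Next comes a barrier of 31.4 kcal/mol at ωB97M-V/def2-TZVP//B3LYP-D3(BJ)/def2-SVP in the gas phase, in electronic energy with zero-point energy, above the reactant at its lowest located minimum. The enthalpy of activation is the heat content of the saddle point minus that of the reactant, with the vibrational energy of each counted in. That quantity stands at a barrier of 31.5 kcal/mol at ωB97M-V/def2-TZVP//B3LYP-D3(BJ)/def2-SVP in the gas phase, in enthalpy, above the reactant at its lowest located minimum. The free energy shows a barrier of 30.9 kcal/mol at ωB97M-V/def2-TZVP//B3LYP-D3(BJ)/def2-SVP in the gas phase, in free energy (harmonic, 1 atm), above the reactant at its lowest located minimum. The low modes get their own treatment in a barrier of 31.0 kcal/mol at ωB97M-V/def2-TZVP//B3LYP-D3(BJ)/def2-SVP in the gas phase, in free energy (low modes after Grimme, 1 atm), above the reactant at its lowest located minimum. The standard state comes last, with a barrier of 31.0 kcal/mol at ωB97M-V/def2-TZVP//B3LYP-D3(BJ)/def2-SVP in the gas phase, in free energy (low modes after Grimme, 1 M), above the reactant at its lowest located minimum.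

Now keep the structures and change the method. Keeping the structures of the saddle point and of the minima on both sides as B3LYP-D3(BJ)/def2-SVP gave them, the barrier in electronic energy above the reactant at its lowest located minimum in the gas phase is 24.9 kcal/mol at B3LYP-D3(BJ)/def2-SVP, 24.1 kcal/mol at B3LYP/6-31G(d), 29.9 kcal/mol at PBE0-D3(BJ)/def2-TZVP, 30.3 kcal/mol at ωB97X-D/6-311+G(d,p) and 32.9 kcal/mol at ωB97M-V/def2-TZVP. Each of these can be read against the level that made the geometry. Going from B3LYP-D3(BJ)/def2-SVP to B3LYP/6-31G(d)//B3LYP-D3(BJ)/def2-SVP, in electronic energy in the gas phase, moves the barrier, counted from the reactant at its lowest located minimum, by 0.8 kcal/mol: the two values count as about the same. Going from B3LYP-D3(BJ)/def2-SVP to PBE0-D3(BJ)/def2-TZVP//B3LYP-D3(BJ)/def2-SVP, in electronic energy in the gas phase, raises the barrier, counted from the reactant at its lowest located minimum, by 5.0 kcal/mol. Going from B3LYP-D3(BJ)/def2-SVP to ωB97X-D/6-311+G(d,p)//B3LYP-D3(BJ)/def2-SVP, in electronic energy in the gas phase, raises the barrier, counted from the reactant at its lowest located minimum, by 5.4 kcal/mol.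

That leaves the open-chain product. The step closes with an 18.2 kcal/mol reaction energy at ωB97M-V/def2-TZVP//B3LYP-D3(BJ)/def2-SVP in the gas phase, in electronic energy, between the reactant and the product, each at its lowest located minimum. The blind forecast of 9.0 kcal/mol for the reaction energy in electronic energy between the reactant and the product, each at its lowest located minimum at ωB97M-V/def2-TZVP//B3LYP-D3(BJ)/def2-SVP in the gas phase came out 9.2 kcal/mol too low. The path itself has a 26.1 kcal/mol reaction energy at ωB97M-V/def2-TZVP//B3LYP-D3(BJ)/def2-SVP in the gas phase, in electronic energy, between the minima at the two ends of the path. The geometry's own level has a 20.2 kcal/mol reaction energy at B3LYP-D3(BJ)/def2-SVP in the gas phase, in electronic energy, between the minima at the two ends of the path.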